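`C[S@@+:8]([CH2-:7])[CH2:1][CH2:6]c1ccc(C(F)(F)F)cc1`

Which groups sit on the reacting atoms? Three carbon groups stand on the sulfur S8: a methyl group, the methylene carbon C7 and the methylene carbon C1. As drawn, S8 bears a formal positive charge and C7 a formal negative charge. The step is drawn as `C[S@@+:8]([CH2-:7])[CH2:1][CH2:6]c1ccc(C(F)(F)F)cc1>>C[S:8][CH3:7].FC(F)(F)c1ccc([CH:6]=[CH2:1])cc1`.

As drawn, from left to right, this step is an alpha',beta elimination of a free sulfonium ylide over five centres, the ylide carbon taking the beta hydrogen, giving an alkene and a sulfide.

What stands next to these atoms? C1 is joined to C6, a benzylic carbon that carries two hydrogens, H6 among them, and an aryl ring. That ring bears a trifluoromethyl group para to C6. Along the bonds of the reactant, the path from C7 to H6 passes through S8, C1 and C6.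

Which bonds change, and between which atoms? H6 is lost from C6 and ends on C7: the bond H6-C6 breaks and the bond H6-C7 forms. The bond C1-S8 breaks as well, and this cuts the sulfur from the two-carbon chain. The bond C6-C1 rises to a double bond.

What is new in the products? S8 is now a neutral sulfide centre with two methyl groups, one of them built from C7 and H6. C1 is now a terminal methylene carbon, double-bonded to C6, which bears one hydrogen and the aryl ring.

The class here is one where one molecule passes through the saddle point; the barriers stand above the reactant at its lowest located minimum, and B3LYP-D3(BJ)/def2-SVP, gas phase, supplied energies, geometries and harmonic frequencies. A barrier with zero-point energy is the electronic barrier plus the change in the energy that vibrations retain at absolute zero. This step shows 8.9 kcal/mol as electronic barrier and 6.7 kcal/mol with zero-point energy, hence a correction of -2.2 kcal/mol. 62 steps counted for the class: a median correction of -2.2 kcal/mol, four in five between -2.4 kcal/mol and -1.9 kcal/mol; this step's correction lies inside that range. With 2.2 kcal/mol taken off, the electronic barrier met the barrier with zero-point energy within 0.3 kcal/mol in at least four of five counted steps; the same serves for a further step of the class. Here: 8.9 kcal/mol less 2.2 kcal/mol leaves 6.7 kcal/mol, against 6.7 kcal/mol computed: 0.0 kcal/mol apart, inside the margin.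

How often such an estimate holds was counted on some computed cases of the class; for further cases it may hold less often.

B3LYP-D3(BJ)/def2-SVP puts this step's electronic barrier too low: on the same geometries ωB97M-V/def2-TZVP gives 16.4 kcal/mol.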